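Here are the bonds to make and break in `C[C:7]#[C:9]C.CC(C)C[S:6][OH:1]>>CC(C)C[S@:6](/[C:9](C)=[CH:7]/C)=[O:1]`: C7-H1 and C9-S6 form, and O1-H1 breaks. Now read the two sides. On the left you have the alkyne `C[C:7]#[C:9]C` and the sulfenic acid `CC(C)C[S:6][OH:1]`; on the right stands one molecule, `C/[CH:7]=[C:9](\C)[S@:6](=[O:1])CC(C)C`. Where does H1 go? It leaves O1 and ends on C7. And S6? It ends on C9, the other carbon of the triple bond, and C7-C9 is drawn double in the product, while O1-S6 goes from single to double.

As drawn, from left to right, this step is a syn addition of a sulfenic acid to an alkyne over five centres, giving the vinyl sulfoxide.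

Where was the geometry found? The saddle point and the minima on both sides were optimised at B3LYP-D3(BJ)/def2-SVP, and each other level below is a single point on those geometries. What stays open? How high is the barrier at each level, what is the reaction energy, and how far do these numbers differ from level to level?

Let us fix the setting, unless another is named: electronic energy, B3LYP-D3(BJ)/def2-SVP, the gas phase, with a barrier measured from the separated molecules. How high, then? The calculation gives a barrier of 11.0 kcal/mol in electronic energy above the separated molecules at B3LYP-D3(BJ)/def2-SVP in the gas phase. For the step as a whole you have a reaction energy that comes to -22.8 kcal/mol in electronic energy between the separate, relaxed molecules of the two sides at B3LYP-D3(BJ)/def2-SVP in the gas phase.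

Now change the basis set and keep the rest of the level. What do you find? The step carries a barrier of 12.5 kcal/mol in electronic energy above the separated molecules at B3LYP-D3(BJ)/def2-TZVP//B3LYP-D3(BJ)/def2-SVP in the gas phase. Next comes a reaction energy that comes to -28.9 kcal/mol in electronic energy between the separate, relaxed molecules of the two sides at B3LYP-D3(BJ)/def2-TZVP//B3LYP-D3(BJ)/def2-SVP in the gas phase. Going from B3LYP-D3(BJ)/def2-SVP to B3LYP-D3(BJ)/def2-TZVP//B3LYP-D3(BJ)/def2-SVP, in electronic energy in the gas phase, raises the barrier, counted from the separated molecules, by 1.5 kcal/mol.

Return to the basis set you began with and swap the functional. What is the answer now? You find a barrier of 8.8 kcal/mol in electronic energy above the separated molecules at PBE0-D3(BJ)/def2-SVP//B3LYP-D3(BJ)/def2-SVP in the gas phase. The step as a whole shows a reaction energy that comes to -26.9 kcal/mol in electronic energy between the separate, relaxed molecules of the two sides at PBE0-D3(BJ)/def2-SVP//B3LYP-D3(BJ)/def2-SVP in the gas phase. Going from B3LYP-D3(BJ)/def2-SVP to PBE0-D3(BJ)/def2-SVP//B3LYP-D3(BJ)/def2-SVP, in electronic energy in the gas phase, lowers the barrier, counted from the separated molecules, by 2.2 kcal/mol.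

Now take a third functional through three basis sets, beginning with the one you know. Here the step carries a barrier of 16.1 kcal/mol in electronic energy above the separated molecules at ωB97X-D/def2-SVP//B3LYP-D3(BJ)/def2-SVP in the gas phase. Beside it stands a reaction energy that comes to -21.7 kcal/mol in electronic energy between the separate, relaxed molecules of the two sides at ωB97X-D/def2-SVP//B3LYP-D3(BJ)/def2-SVP in the gas phase. Going from B3LYP-D3(BJ)/def2-SVP to ωB97X-D/def2-SVP//B3LYP-D3(BJ)/def2-SVP, in electronic energy in the gas phase, raises the barrier, counted from the separated molecules, by 5.1 kcal/mol.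

And on the second basis set of the three? You find a barrier of 16.9 kcal/mol in electronic energy above the separated molecules at ωB97X-D/def2-TZVP//B3LYP-D3(BJ)/def2-SVP in the gas phase. Next comes a reaction energy that comes to -28.7 kcal/mol in electronic energy between the separate, relaxed molecules of the two sides at ωB97X-D/def2-TZVP//B3LYP-D3(BJ)/def2-SVP in the gas phase. Going from B3LYP-D3(BJ)/def2-SVP to ωB97X-D/def2-TZVP//B3LYP-D3(BJ)/def2-SVP, in electronic energy in the gas phase, raises the barrier, counted from the separated molecules, by 5.9 kcal/mol.

What remains is the third basis set. The step carries a barrier of 19.4 kcal/mol in electronic energy above the separated molecules at ωB97X-D/6-311+G(d,p)//B3LYP-D3(BJ)/def2-SVP in the gas phase. Beside it stands a reaction energy that comes to -20.6 kcal/mol in electronic energy between the separate, relaxed molecules of the two sides at ωB97X-D/6-311+G(d,p)//B3LYP-D3(BJ)/def2-SVP in the gas phase. Going from B3LYP-D3(BJ)/def2-SVP to ωB97X-D/6-311+G(d,p)//B3LYP-D3(BJ)/def2-SVP, in electronic energy in the gas phase, raises the barrier, counted from the separated molecules, by 8.4 kcal/mol.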